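Notes to self on one silyl transfer. Start with the groups in the starting silane, `CC(C)(C)[SiH2:5][CH2:4]/[CH:2]=[CH:8]/C`. Si5 carries a tert-butyl group and two hydrogens, and its fourth bond goes to the methylene carbon C4. C4 is joined to C2, C2 is double-bonded to C8, and C8 carries a methyl group and one hydrogen. So the three carbons C4, C2 and C8 form an allyl unit, with silicon on one end and the methyl group on the other.

The whole reaction as drawn: `CC(C)(C)[SiH2:5][CH2:4]/[CH:2]=[CH:8]/C>>CC(C)(C)[SiH2:5][C@@H:8](C)[CH:2]=[CH2:4]`.

Now read the right-hand side against the left. Si5 keeps its tert-butyl group and its two hydrogens, but its carbon partner is now C8. C8 bears Si5, the methyl group, one hydrogen and C2. Those are four different groups, so C8 is a stereocentre in the product, and the product is drawn as one configuration. C4 is now a methylene end, double-bonded to C2. Every hydrogen stays on the atom that held it on the left, and neither side carries a formal charge. The two structures are isomers.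

Bond by bond, this is what has to happen. The Si5-C8 bond forms. The Si5-C4 bond breaks. C4-C2 rises to a double bond. C2-C8 drops to a single bond. Silicon passes from one end of the allyl unit to the other, and the tert-butyl and methyl groups simply ride along on the atoms that carry them. All of this is one step, from the silane on the left to the isomer on the right, with one saddle point between them. How high is that saddle point?

Energies are electronic, at B3LYP-D3(BJ)/def2-SVP; the barrier is counted from the minimum at the reactant end of the path; each number in a solvent rests on single points at the gas-phase geometries and is set against the gas phase; 0.5 kcal/mol or less counts as about the same.

For this transfer of Si5 from C4 to C8, the calculation finds a barrier of 48.9 kcal/mol in the gas phase.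

In acetonitrile the conductor-like model lowers the barrier by 0.2 kcal/mol and SMD leaves it unchanged to the tenth of a kcal/mol: both count as about the same as in the gas phase.

In toluene the conductor-like model lowers the barrier by 0.2 kcal/mol and SMD raises it by 0.3 kcal/mol: both count as about the same as in the gas phase.

In the conductor-like model the barrier comes out about the same in acetonitrile and in toluene: 0.0 kcal/mol apart.

Charges are IAO charges.

The labelled atoms as drawn are Si5, C4, C2 and C8, where Si5-C8 forms, Si5-C4 breaks, C4-C2 rises to a double bond and C2-C8 drops to a single bond.

Signs aside, the labelled atoms bear 0.17 e more charge at the transition state than at the reactant end of the path.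

Take 100 steps computed alike whose labelled atoms bear over 0.10 e more charge, signs aside, at the transition state: acetonitrile in the conductor-like model lowers the barrier in 62 of them, leaves it about the same in 21 and raises it in 17; this step is among the 21 with about the same barrier; in SMD acetonitrile leaves this step's barrier about the same.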